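`C[Si](C)(C)[C@@H:7]1[C:5](=O)[CH:9]=[C:8]1C1OCCO1>>C[Si](C)(C)/[CH:7]=[C:8](\C1OCCO1)[CH:9]=[C:5]=O` and `COC[C:8]1=[CH:9][C:5](=O)[C@@H:7]1[Si](C)(C)C>>COC/[C:8]([CH:9]=[C:5]=O)=[CH:7]\[Si](C)(C)C`.

One class holds both reactions shown: taken from left to right as drawn, either one is an electrocyclic ring opening of a cyclobutenone to a vinylketene.

A single group separates the two structures: C8 carries a 1,3-dioxolan-2-yl ring in the 1,3-dioxolan-2-yl member and a methoxymethyl group in the methoxymethyl member. The left-hand side of each reaction is a cyclobutenone, built on one four-membered carbocycle. Its ring atoms are C5, the carbonyl carbon; C7, which bears a trimethylsilyl group and a hydrogen; and C9 and C8, the two alkene carbons. The right-hand side of each reaction is an open-chain vinylketene, with C5 as the ketene carbon and C7 as the silyl-bearing alkene carbon. In both members, C5-C7 breaks and the ring is gone. C5-C9 and C8-C7 are drawn single on the left-hand side and double on the right-hand side, while C9-C8 is drawn double on the left-hand side and single on the right-hand side. No connection appears between atoms that were unbonded on the left-hand side. The changed group stands on C8 on both sides, directly on an atom whose bonds change. C8 is bonded to C7 and C9 on both sides, and C5, the other atom of the broken bond, lies two bonds from C8 on both sides.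

The reaction energies compared come from the single level B3LYP-D3(BJ)/def2-SVP, for the gas phase; lower means further towards the negative; at 1.0 kcal/mol or less apart, two reaction energies are too close to call; structures are not part of the comparison: reactants and products are those of B3LYP-D3(BJ)/def2-SVP, and so are the harmonic frequencies; both reaction energies are defined alike: the difference between the reactant and the product, each at its lowest located minimum, with the left-hand side subtracted; the conditions behind a free energy are an ideal gas at 1 atm for each molecule, and 298.15 K.

In electronic energy the reaction energy of the 1,3-dioxolan-2-yl member is -5.1 kcal/mol and that of the methoxymethyl member -3.8 kcal/mol; the two differ by 1.3 kcal/mol, with the 1,3-dioxolan-2-yl member the lower.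

In free energy, -5.8 kcal/mol is computed as the reaction energy of the 1,3-dioxolan-2-yl member, -5.5 kcal/mol as that of the methoxymethyl member: a difference of 0.3 kcal/mol, too close to call.

The difference, the methoxymethyl member's reaction energy less the 1,3-dioxolan-2-yl member's, is what a formal exchange would cost or give: the methoxymethyl member's reaction forwards together with the 1,3-dioxolan-2-yl member's backwards.

The shifts from electronic energy to free energy are -0.7 kcal/mol (the 1,3-dioxolan-2-yl member) and -1.7 kcal/mol (the methoxymethyl member); the difference reads +1.3 kcal/mol in electronic energy and +0.3 kcal/mol in free energy and so changes by 1.0 kcal/mol.

From 256 reactions of this class 275 pairs were formed and counted: a pair's difference changes by a median of 0.5 kcal/mol, against 2.0 kcal/mol for a reaction energy alone, both as sizes; in eight pairs out of ten the change is 1.0 kcal/mol or less; ranking is possible in electronic energy for 198 pairs: in free energy the ranking comes out the same in 188, opposite in none, too close to call in 10; this pair was itself counted.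

On a further pair from this class, the difference in electronic energy serves as the estimate in free energy, to within 1.0 kcal/mol eight times out of ten; the ranking is kept in 188 of 198 ranked pairs; the 0.5 kcal/mol of a difference compares with 2.0 kcal/mol for a reaction energy on its own: at least double; whether the harmonic treatment is right in itself, these counts do not say.

This pair's own difference changes by 1.0 kcal/mol between the two settings, within the rule's 1.0 kcal/mol; the 1,3-dioxolan-2-yl member lies lower in electronic energy, while in free energy no lower member can be named.

How often such an estimate holds was counted on some computed cases of the class; for further cases it may hold less often.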